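`[H]/N=[C:5](\[O:8]C)[CH:7](C)[N:9]=C`

Three bonds to sort out. O8-N9 forms. C7-N9 breaks. C5-O8 breaks. I write the reactant as `[H]/N=[C:5](\[O:8]C)[CH:7](C)[N:9]=C` and the two products as `C[CH:7]=[C:5]=N` and `C=[N:9][O:8]C`.

I read the connections. C5 is the imidate carbon. It carries the imine nitrogen with its hydrogen, the methoxy oxygen O8, and C7. C7 carries a methyl group, a hydrogen, and N9. N9 is doubly bonded to a methylene group. So O8 and N9 sit on neighbouring carbons. For them to bond, the reacting atoms C5, O8, N9 and C7 have to close a ring of four atoms.

In the products the methoxy group sits on N9, and this fragment is a molecule of its own. What remains is C7 and C5, drawn with a double bond between them, and C5 keeps its double bond to nitrogen. C7-C5 rises to a double bond.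

My questions are these. How stretched are the two breaking bonds at the saddle point? How close have O8 and N9 come? Which of the two bonds at O8 has changed further?

Geometry comes next. The calculation gives O8-N9 at 1.93 Å and C7-N9 at 2.21 Å and C5-O8 at 2.02 Å at the transition state.

Distances alone do not tell me shares of change. I need bond orders, and a convention for them: by bond order is meant the Wiberg bond order in the IAO basis, by charge the IAO charge, at B3LYP-D3(BJ)/def2-SVP on the data set's geometries. For the bond within the ring that persists, the calculation gives a C7-C5 bond order of 1.36 at the transition state. For the two bonds at oxygen, the calculation finds that O8-N9 stands at 46% of its change in bond order, and C5-O8 stands at 72% of its change in bond order. I commit to that reading of O8: at the transition state, O8-N9 is less advanced than C5-O8. For the third bond, the calculation finds that C7-N9 stands at 63% of its change in bond order at the transition state. Across all three, on average the three forming and breaking bonds stand at 60% of their change in bond order. On where the saddle point lies between the two sides, the calculation finds that this is a late transition state.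

Does oxygen carry charge while it sits between its two partners? The calculation gives a charge of -0.44 e on O8 at the transition state and a charge of 0.33 e on C5.

Now the energies. The convention comes before any value: barriers are counted from the reactant as the data set optimised it on its own; unless something else is named they are given in electronic energy, in the gas phase, at B3LYP-D3/TZVP. Bond orders and charges are ours, at B3LYP-D3(BJ)/def2-SVP on the geometries of the RGD1 data set; the energies are that set's own, at B3LYP-D3/TZVP; the set assigned the saddle point to this reaction with a trained classifier, and it reports no path followed from it at a DFT level.

How high is the climb? The calculation gives a barrier in electronic energy at B3LYP-D3/TZVP in the gas phase (above the reactant as the data set optimised it on its own) that comes to 118.6 kcal/mol. How do the two sides compare? The calculation gives a reaction energy of 60.1 kcal/mol in electronic energy at B3LYP-D3/TZVP in the gas phase (between the molecules of the two sides, each as the data set optimised it on its own). And the way back? For that direction the calculation gives a reverse barrier in electronic energy at B3LYP-D3/TZVP in the gas phase (above the separate products, each as the data set optimised it on its own) that comes to 58.5 kcal/mol.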